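`C/[N:1]=[N+:9](\C)[N-:6]C(=O)C(F)(F)F.C=CC[CH:2]=[CH2:4]`

Which bonds have to be made and which broken between N1, N9, N6, C2 and C4 in `C/[N:1]=[N+:9](\C)[N-:6]C(=O)C(F)(F)F.C=CC[CH:2]=[CH2:4]>>C=CC[C@H:2]1[N:6](C(=O)C(F)(F)F)[N:9](C)[N:1](C)[CH2:4]1`? The step drawn here, read from left to right, is a 1,3-dipolar cycloaddition of an azimine to an alkene.

Start with the azimine, `C/[N:1]=[N+:9](\C)[N-:6]C(=O)C(F)(F)F`. Its three nitrogens form a chain. At one end stands N1, which bears a methyl group and is double-bonded to N9. The central atom N9 bears the second methyl group and the formal positive charge. At the other end stands N6, with the formal negative charge and a carbonyl group that carries a trifluoromethyl group.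

What about the alkene? You have `C=CC[CH:2]=[CH2:4]`, a chain of five carbons with a double bond at each end and one methylene group between them. You need only one of those double bonds, the one between C2 and C4. C4 is its methylene end, and C2 bears one hydrogen and a three-carbon chain that ends in the other double bond.

So what has to happen? Two bonds form: N1-C4 and N6-C2. Each end of the nitrogen chain takes one alkene carbon. Is anything broken outright? No: N1-N9 drops to a single bond, and C4-C2 drops to a single bond. N9-N6 is drawn single on both sides. At the saddle point the reacting atoms form a ring of five atoms, and the shape is endo.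

The product, `C=CC[C@@H:2]1[CH2:4][N:1](C)[N:9](C)[N:6]1C(=O)C(F)(F)F`, has a new ring of five members, three nitrogens and two carbons, and the formal charges are gone. N1 now bears C4 as well as its methyl group, N6 bears C2 as well as its carbonyl group, and C2, a stereocentre as drawn, keeps the side chain with its double bond.

Geometries from B3LYP-D3(BJ)/def2-SVP; on them electronic energies in the gas phase, barriers from the separated molecules. This step's barrier reads 13.3 kcal/mol at M06-2X/def2-TZVP and 11.9 kcal/mol at ωB97M-V/def2-TZVP, a move by -1.4 kcal/mol. In its class, 154 steps computed alike, the same change comes to -0.6 kcal/mol in the median and to between -1.4 kcal/mol and +0.2 kcal/mol in eight of ten: this step lies at the lower edge of that span. Add the class's median to a barrier at M06-2X/def2-TZVP: in eight of ten or more of these steps the sum lay within 0.8 kcal/mol of the barrier at ωB97M-V/def2-TZVP; on a next step of the class allow for as much. On this step itself 13.3 kcal/mol with the median added gives 12.7 kcal/mol, 0.8 kcal/mol from the 11.9 kcal/mol at ωB97M-V/def2-TZVP: within that allowance.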